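`CC[N:4]=[N+:5]=[N-:9].CC(=O)[C:8](C)=[CH2:2]>>CC[N:4]1[N:5]=[N:9][CH2:2][C@:8]1(C)C(C)=O`

`C[N:4]=[N+:5]=[N-:9].CC(=O)[C:8](C)=[CH2:2]>>CC(=O)[C@@:8]1(C)[N:4](C)[N:5]=[N:9][CH2:2]1`

One class holds both reactions shown: taken from left to right as drawn, either one is a 1,3-dipolar cycloaddition of an azide to an alkene.

The alkene is common to the ethyl member and the methyl member: C8 carries a methyl group and the ketone's carbonyl carbon, and it is double-bonded to the methylene carbon C2. On the left-hand side of each member this alkene stands beside an azide, a chain in which N4 is double-bonded to N5 and N5 to N9, with a positive formal charge on N5 and a negative one on N9. On the right-hand side of each member stands a single molecule with a five-membered ring of N4, N5, N9, C2 and C8. The two bonds that the left-hand side lacks are N4-C8 and N9-C2, and they close this ring. N4-N5 drops to a single bond, and C8-C2 drops to a single bond. The formal charges on N5 and N9 are gone. The one group that is changed sits on N4: an ethyl group in the ethyl member, a methyl group in the methyl member. On the left-hand side N4 is the end of the azide chain. On the right-hand side the group sits on the same atom, now a ring nitrogen bonded to N5 and C8. It therefore stands directly on an atom whose bonds change, on both sides of each reaction.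

The structures of reactants and products were optimised once, at B3LYP-D3(BJ)/def2-SVP, and both levels use them; the four reaction energies are electronic energies, computed for the gas phase; reaction energies are ranked with their signs, the more negative being the lower, and not ranked at 1.0 kcal/mol or less apart; one definition serves both members: right-hand side less left-hand side, taken between the separate, relaxed molecules of the two sides.

At B3LYP/def2-SVP the reaction energy of the ethyl member is -17.0 kcal/mol and that of the methyl member -18.7 kcal/mol; the two differ by 1.7 kcal/mol, with the methyl member the lower.

At B3LYP-D3(BJ)/def2-SVP, -26.0 kcal/mol is computed as the reaction energy of the ethyl member, -26.4 kcal/mol as that of the methyl member; neither is named as the lower, since 0.4 kcal/mol is too close to call.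

Run the methyl member's reaction forwards and the ethyl member's backwards, on paper: the energy of that exchange is the methyl member's reaction energy less the ethyl member's.

The step from B3LYP/def2-SVP to B3LYP-D3(BJ)/def2-SVP changes the reaction energy of the ethyl member by -9.0 kcal/mol and that of the methyl member by -7.7 kcal/mol; the difference reads -1.7 kcal/mol at B3LYP/def2-SVP and -0.4 kcal/mol at B3LYP-D3(BJ)/def2-SVP and so changes by 1.3 kcal/mol.

The count for this class covers 837 pairs built from 758 reactions: 0.6 kcal/mol is the median size of a difference's change, 7.1 kcal/mol that of a reaction energy's shift; in eight pairs out of ten the change is 1.2 kcal/mol or less; ranking is possible at B3LYP/def2-SVP for 578 pairs: at B3LYP-D3(BJ)/def2-SVP the ranking comes out the same in 501, opposite in none, too close to call in 77; this pair was itself counted for the class.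

On a further pair from this class, estimate the difference at B3LYP-D3(BJ)/def2-SVP by the one at B3LYP/def2-SVP; eight times out of ten the two lie within 1.2 kcal/mol; of the 578 ranked pairs the ranking survives in 501; single reaction energies are shifted at least twice as much, 7.1 kcal/mol against 0.6 kcal/mol in the median; the 1.2 kcal/mol reflects how the differences scatter, not how accurate either level is.

This pair: a change of 1.3 kcal/mol in the difference, outside the 1.2 kcal/mol that covers eight pairs in ten; the ranking that can be given at B3LYP/def2-SVP, with the methyl member lower, is too close to call at B3LYP-D3(BJ)/def2-SVP.

How often such an estimate holds was counted on some computed cases of the class; for further cases it may hold less often.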